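`CN(C)C(=O)C[CH2:4][C:5](=O)[N:8]=[N+:6]=[N-:1]>>CN(C)C(=O)C[CH2:4][N:8]=[C:5]=O.[N:6]#[N:1]`

`CC(C)CC[CH2:4][C:5](=O)[N:8]=[N+:6]=[N-:1]>>CC(C)CC[CH2:4][N:8]=[C:5]=O.[N:6]#[N:1]`

Each of the two reactions drawn here, read from left to right, is a Curtius rearrangement.

One change separates the two structures: the dimethylcarbamoyl member carries a dimethylcarbamoyl group, a carbonyl carbon bonded to a nitrogen with two methyl groups, and the isobutyl member carries an isobutyl group at that spot. Each molecule is an acyl azide. Carbonyl carbon C5 holds its oxygen, the methylene carbon C4 and the azide chain through N8; the chain runs N8, N6, N1, with a positive formal charge on N6 and a negative one on N1.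

The bond changes are the same for both members: C4-N8 forms, C4-C5 breaks and N8-N6 breaks. C5-N8 rises to a double bond, and N6-N1 ends as the triple bond of dinitrogen.

Going outward from C4, each chain reaches one unlabelled methylene carbon, and the changed group is bonded to that carbon. That puts the group further off: one carbon lies between it and C4, and that carbon neither gains nor loses a bond.

Each member gives two products: dinitrogen, from N6 and N1, and an isocyanate in which N8 is bonded to C4 and C5, with the changed group still in place on the chain.

The numbers compared are electronic energies in the gas phase; which barrier is the lower is said only for gaps over 1.0 kcal/mol; for either member a barrier is the height above the reactant at its lowest located minimum; each structure is the one optimised at B3LYP-D3(BJ)/def2-SVP, whatever the level of its energy.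

At B3LYP-D3(BJ)/def2-SVP, the dimethylcarbamoyl member has a barrier of 38.7 kcal/mol and the isobutyl member one of 35.8 kcal/mol; the isobutyl member's is the lower by 2.9 kcal/mol.

The dimethylcarbamoyl member comes to a barrier of 32.3 kcal/mol at B3LYP-D3(BJ)/def2-TZVP, the isobutyl member to one of 29.9 kcal/mol: the two lie 2.4 kcal/mol apart, and the isobutyl member has the lower barrier.

Going from B3LYP-D3(BJ)/def2-SVP to B3LYP-D3(BJ)/def2-TZVP, the barrier of the dimethylcarbamoyl member moves by -6.4 kcal/mol, that of the isobutyl member by -5.9 kcal/mol: the gap (the isobutyl member's barrier less the dimethylcarbamoyl member's) goes from -2.9 kcal/mol to -2.4 kcal/mol and so moves by 0.5 kcal/mol.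

Taking the counted pairs of the class together, 297 pairs of 203 reactions, the sizes of the moves have these medians: 5.7 kcal/mol for a barrier, 0.2 kcal/mol for a gap; for eight of ten gaps the move is 0.6 kcal/mol or less; of the 146 pairs whose gap is called at B3LYP-D3(BJ)/def2-SVP, the order is kept at B3LYP-D3(BJ)/def2-TZVP by 129, turned round by none and too close to call for 17; the count holds this pair too.

With a further pair of the class in view, the gap at B3LYP-D3(BJ)/def2-TZVP is estimated as the gap at B3LYP-D3(BJ)/def2-SVP, plus or minus 0.6 kcal/mol in eight cases of ten; the barriers themselves move at least twice as far: 5.7 kcal/mol in the median against 0.2 kcal/mol; none of these numbers says how accurate either level is.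

For this pair the gap's move is 0.5 kcal/mol: within the 0.6 kcal/mol of eight in ten; the isobutyl member has the lower barrier at B3LYP-D3(BJ)/def2-SVP and at B3LYP-D3(BJ)/def2-TZVP alike: the order holds.

How often such an estimate holds was counted on some computed cases of the class; for further cases it may hold less often.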